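Which groups sit on or next to the reacting atoms? One molecule is `Br[C:6]#[N+:2][O-:4]`: a bromine atom sits on C6, and a triple bond joins C6 to N2. N2 carries a formal positive charge and is bonded to O4, which carries a formal negative charge. The other molecule is `COC(=O)[C:5](OC(C)=O)=[CH2:1]`. In it, a double bond joins C5 to C1. C5 also bears a methyl ester group, attached through its carbonyl carbon, and an acetoxy group, attached through its oxygen. C1 is a methylene end with two hydrogens.

What is the whole step as drawn? It is `Br[C:6]#[N+:2][O-:4].COC(=O)[C:5](OC(C)=O)=[CH2:1]>>COC(=O)[C@@:5]1(OC(C)=O)[O:4][N:2]=[C:6](Br)[CH2:1]1`. The step drawn here, read from left to right, is a 1,3-dipolar cycloaddition of a nitrile oxide to an alkene.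

Which bonds change between the labelled atoms? Two bonds form. C6-C1 forms between the carbon with the bromine atom and the methylene end. O4-C5 forms between the formally negative oxygen and the carbon with the ester and acetoxy groups. C6-N2 drops to a double bond, and C1-C5 drops to a single bond.

What stays where it is? The bromine atom stays on C6, the ester and acetoxy groups stay on C5, and the two hydrogens stay on C1. No atom leaves either molecule.

Which atoms make up the ring at the saddle point? The reacting atoms C6, N2, O4, C5 and C1 form a ring of five atoms there.

What is new in the product? It holds a new ring of five atoms, and N2 and O4 carry no formal charge. C5 is now a stereocentre as drawn, with four different groups: O4, C1, the ester group and the acetoxy group.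

Electronic energies in the gas phase, barriers from the separated molecules; both levels on geometries from B3LYP-D3(BJ)/def2-SVP.

At B3LYP/def2-SVP this step's barrier is 9.9 kcal/mol, at B3LYP-D3(BJ)/def2-SVP 2.6 kcal/mol: a move by -7.3 kcal/mol. Of its class 1,453 steps are computed alike: for them that move has a median of -7.7 kcal/mol, and eight of ten lie between -9.1 kcal/mol and -6.3 kcal/mol: this step lies inside that span. For a next step of this class computed alike: add the class's median to the barrier at B3LYP/def2-SVP and allow for 1.4 kcal/mol: so near the sum came to the barrier at B3LYP-D3(BJ)/def2-SVP in eight of ten or more of these steps. For this step the sum is 2.2 kcal/mol and the barrier at B3LYP-D3(BJ)/def2-SVP 2.6 kcal/mol: 0.4 kcal/mol apart, within the allowance.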